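Bonds to make and break in `CC[N:8]=[N+:9]=[N-:6].CC(=O)OCC[C:1]#[CH:7]>>CC[n:8]1[n:9][n:6][cH:7][c:1]1CCOC(C)=O`: N8-C1 and N6-C7 are the new ones on the product side, and no atom leaves either partner. The step drawn here, read from left to right, is a 1,3-dipolar cycloaddition of an azide to an alkyne.

Left side, azide: `CC[N:8]=[N+:9]=[N-:6]` is ethyl azide, a chain of three nitrogens. N8 carries the ethyl group and is drawn with a double bond to N9. N9 has the formal plus charge and a double bond to N6, which has the formal minus charge. Left side, alkyne: `[CH:7]#[C:1]CCOC(C)=O` is an acetate ester with an alkyne at the end of its alcohol part. C7 is the alkyne end and bears one hydrogen. C1 bears a two-carbon chain that ends at the ester oxygen. Right side: `CC[n:8]1[n:9][n:6][cH:7][c:1]1CCOC(C)=O` is a triazole, with one five-membered ring and no formal charges. Its ring runs N8, N9, N6, C7, C1 and closes back on N8. C1-C7 and N9-N6, triple and double in the reactants, are ring bonds here. N8-C1 joins the nitrogen with the ethyl group to the carbon with the ester chain, and those two substituents stand on neighbouring ring atoms. N6-C7 joins the negatively charged end of the azide to the carbon with the hydrogen.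

The geometries come from B3LYP-D3(BJ)/def2-SVP and stay the same at both levels; reaction energies are differences between the separate, relaxed molecules of the two sides; the comparison is of electronic energies in the gas phase. This step's reaction energy is -70.1 kcal/mol at B3LYP/def2-SVP and -77.3 kcal/mol at B3LYP-D3(BJ)/def2-SVP; the shift is -7.2 kcal/mol. In this class, with 427 steps counted, the same change of level shifts the reaction energy by -6.7 kcal/mol in the median, by -8.2 kcal/mol to -5.3 kcal/mol in eight of ten; this step is among those counted and lies inside that span. For a further step in this class, take 6.7 kcal/mol off the value at B3LYP/def2-SVP, and the result estimates its reaction energy at B3LYP-D3(BJ)/def2-SVP, give or take 1.5 kcal/mol (how far the span above reaches from its median); the margin is on the shift between the two levels alone, not on how accurate either level is. Worked on this step, -70.1 kcal/mol less 6.7 kcal/mol makes -76.8 kcal/mol; the value computed at B3LYP-D3(BJ)/def2-SVP is -77.3 kcal/mol; 0.5 kcal/mol apart, inside the margin.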